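The forecaster thought first of electron bookkeeping. What the drawn structures show can be set out beforehand. The reactant `C[C:3]12CCC[N:1]1[O:4]2` holds a three-membered ring of C3, N1 and O4, fused through C3 and N1 onto a five-membered ring, and C3 carries a methyl group. In the step `C[C:3]12CCC[N:1]1[O:4]2>>C[C-:3]1CCC[N:1]=[O+:4]1` the bond C3-N1 breaks, while O4 stays joined to both C3 and N1. The product `C[C-:3]1CCC[N:1]=[O+:4]1` is therefore drawn as a six-membered ring, with a formal negative charge on C3, a formal positive charge on O4 and a double bond between N1 and O4.

The forecaster reasoned that both electrons of the breaking bond would have to end on C3, since the lone pair on nitrogen was mistakenly expected to go into the new multiple bond to oxygen; as drawn, oxygen supplies that pair and nitrogen keeps its own. It reasoned that a carbanion next to oxygen should be poorly stabilised, and that lone-pair repulsion would raise its energy. The methyl group was expected to push further electron density toward that centre. The forecaster judged the cationic oxygen in a nitrogen-oxygen multiple bond to be a high-energy arrangement. Opening the small ring was expected to help somewhat, but the forecaster thought that this could not make up for separating opposite charges with no solvent around them. From this the forecaster concluded that the product would lie high above the reactant and that the transition state should sit close to the product. The breaking bond was expected to be stretched beyond bonding contact there, and the barrier was expected to be large.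

Geometry comes before energy. The optimised reactant has C3-N1 at 1.44 Å at the reactant end of the path. The saddle point, characterised by a single imaginary frequency of 245i cm-1, shows C3-N1 at 2.25 Å at the transition state. On that distance, the forecast of 2.20 Å for C3-N1 is 0.05 Å shorter than the calculated value and counts as a hit.

The next question is what remains of the bonding at this point. For what follows, by bond order is meant the Wiberg bond order in the IAO basis, by charge the IAO charge, at B3LYP-D3(BJ)/def2-SVP. The analysis assigns a bond order of 0.19 for C3-N1 at the transition state and a bond order of 1.53 for C3-O4. The charges at the two ends of the breaking bond can be read in pairs. On carbon the calculation finds C3 with a charge of 0.32 e at the reactant end of the path and C3 with a charge of 0.40 e at the transition state. Nitrogen appears as N1 with a charge of -0.13 e at the reactant end of the path and as N1 with a charge of -0.38 e at the transition state. The forecast that the electrons of the breaking bond would go to C3 does not hold at the transition state, where C3 has become more positive and N1 more negative.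

How far along its course does the saddle point stand? The path has a single stage, and C3-N1 has covered 142% of the way to its product bond order at the transition state. The blind forecast that the transition state would be late holds: this is a late transition state.

The energies remain, and a convention is needed for them: what follows is electronic energy at ωB97M-V/def2-TZVP on geometries from B3LYP-D3(BJ)/def2-SVP in the gas phase wherever nothing else is named, with each barrier counted from the minimum at the reactant end of the path. The ring-opened minimum is reached with a 41.1 kcal/mol reaction energy in electronic energy between the minima at the two ends of the path at ωB97M-V/def2-TZVP//B3LYP-D3(BJ)/def2-SVP in the gas phase. Two other functionals were applied to the same geometries. One yields a 50.8 kcal/mol barrier in electronic energy above the minimum at the reactant end of the path at B3LYP-D3(BJ)/def2-SVP in the gas phase. The other yields a 57.3 kcal/mol barrier in electronic energy above the minimum at the reactant end of the path at M06-2X/def2-TZVP//B3LYP-D3(BJ)/def2-SVP in the gas phase. The reference treatment of this discussion has a 54.3 kcal/mol barrier in electronic energy above the minimum at the reactant end of the path at ωB97M-V/def2-TZVP//B3LYP-D3(BJ)/def2-SVP in the gas phase. Against this value, the blind forecast of 50.0 kcal/mol for the barrier in electronic energy above the minimum at the reactant end of the path at ωB97M-V/def2-TZVP//B3LYP-D3(BJ)/def2-SVP in the gas phase lies 4.3 kcal/mol under the calculated value.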